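`C[SiH2:2][O:7]/[CH:6]=[CH:9]\[C:4](C)=[O:8]`

I start with what is drawn. Si2 carries a methyl group and two hydrogens, and it sits on O7. O7 sits on C6. C6 is double-bonded to C9, C9 is joined to C4, and C4 carries a methyl group and a double bond to O8. O7 and O8 stand at opposite ends of the same three-carbon chain. I write the step down: `C[SiH2:2][O:7]/[CH:6]=[CH:9]\[C:4](C)=[O:8]>>C[SiH2:2][O:8]/[C:4](C)=[CH:9]\[CH:6]=[O:7]`. As drawn, from left to right, this step is a 1,5-shift of a silyl group between the two oxygens of a silyl enol ether of a 1,3-dicarbonyl compound. Two bonds are drawn to change at silicon: O8-Si2 forms and O7-Si2 breaks. In the chain, C4-C9 rises to a double bond and C6-O7 rises to a double bond. O8-C4 drops to a single bond and C9-C6 drops to a single bond. Nothing is drawn to change at the two methyl groups.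

What would a forecaster make of this from the structures alone? The forecaster pictured O7 and O8 close together on the cis chain. It reasoned that only silicon would change partners. The forecaster expected silicon to tolerate an expanded coordination sphere. It inferred that O8 would start binding while O7 was still attached. Silicon should be five-coordinate at the transition state. The forecaster concluded that O8-Si2 would change before O7-Si2. The two ends should lie close in energy, so the transition state should sit at the centre of the path. One smooth motion should carry the silicon across, and that should make a single stage. The forecaster argued that strong silicon-oxygen bonds would oppose the transfer, but it reasoned that the favourable geometry would help, and it judged the barrier from that balance.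

I commit to the numbers now. The level is B3LYP-D3(BJ)/def2-SVP in the gas phase and the energies are given in electronic energy, unless something else is named; a barrier is counted from the minimum at the reactant end of the path. The bond orders are of Wiberg's kind, in the IAO basis.

I follow the path from the reactant end, with my eye on O8 and O7 around Si2. 50% into the stretch of the path in which the bonds change, the electronic energy at B3LYP-D3(BJ)/def2-SVP in the gas phase stands at 6.0 kcal/mol above the minimum at the reactant end of the path; O8-Si2 is 1.93 Å long (bond order 0.44), O7-Si2 is 1.90 Å long (0.48).

Where does the transition state lie? The transition state lies at 52% of the stretch of the path in which the bonds change. The blind forecast that the transition state would be central holds: judged by how far the bond changes have come, the transition state is central.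

How high is it? The climb to that saddle point comes out as a 6.0 kcal/mol barrier in electronic energy above the minimum at the reactant end of the path at B3LYP-D3(BJ)/def2-SVP in the gas phase. Beside it stands a 5.9 kcal/mol barrier in electronic energy above the minimum at the reactant end of the path at ωB97M-V/def2-TZVP//B3LYP-D3(BJ)/def2-SVP in the gas phase. The blind forecast of 21.0 kcal/mol for the barrier in electronic energy above the minimum at the reactant end of the path at B3LYP-D3(BJ)/def2-SVP in the gas phase was 15.0 kcal/mol too high.

How many stages does the path have? The blind forecast that the path would run in one stage holds: the path has a single stage.

Do O8-Si2 and O7-Si2 change together or one after the other? The forecast that O8-Si2 would change before O7-Si2 along the path stays open: the calculation does not settle it.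

Now Si2 again, with O7 on one side and O8 on the other. 99% into the stretch of the path in which the bonds change, the electronic energy at B3LYP-D3(BJ)/def2-SVP in the gas phase stands at 0.9 kcal/mol above the minimum at the reactant end of the path; O8-Si2 is 1.73 Å long (bond order 0.68), O7-Si2 is 2.46 Å long (0.13). The balance of the step is a reaction energy in electronic energy between the minima at the two ends of the path at B3LYP-D3(BJ)/def2-SVP in the gas phase that comes to 0.4 kcal/mol.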